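`C/[N:5]=[N+:9](\C)[N-:8]c1ccccc1.C[C:7]#[CH:1]>>C[N:5]1[N:9](C)[N:8](c2ccccc2)[C:7](C)=[CH:1]1`

`C/[N:5]=[N+:9](\C)[N-:8]c1ccccc1.FC(F)(F)[C:7]#[CH:1]>>C[N:5]1[N:9](C)[N:8](c2ccccc2)[C:7](C(F)(F)F)=[CH:1]1`

The two reactions drawn here belong to one class: read from left to right, each is a 1,3-dipolar cycloaddition of an azimine to an alkyne.

The single change between the two structures is the group on C7 of the alkyne: a methyl group in the methyl member, a trifluoromethyl group in the trifluoromethyl member. Each alkyne is terminal: C1 carries a hydrogen atom and is triple-bonded to C7, which carries the varied group. The azimine is the same molecule in both members, a chain of three nitrogen atoms. N5 carries a methyl group and is double-bonded to N9; the central atom N9 carries a second methyl group and a formal positive charge; N8 carries a phenyl group and a formal negative charge. In both members two bonds form: N5-C1 joins one end of the nitrogen chain to the hydrogen-bearing alkyne carbon, and N8-C7 joins the other end to the carbon with the varied group. No bond breaks. N5-N9 drops to a single bond, and C1-C7 is a double bond in the product where the alkyne has a triple bond. The varied group sits directly on C7, an atom that takes one of the new bonds. Each product is an uncharged five-membered ring of N5, N9, N8, C7 and C1, with methyl groups on N5 and N9, the phenyl group on N8 and the hydrogen atom on C1. In the product of the methyl member C7 bears a methyl group; in that of the trifluoromethyl member it bears a trifluoromethyl group, next to the phenyl-bearing N8.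

At 1.0 kcal/mol or less a gap counts as too close to call; the geometries come from B3LYP-D3(BJ)/def2-SVP for both kinds of energy, the harmonic frequencies from the same level; the barriers are given at B3LYP-D3(BJ)/def2-SVP, in the gas phase, all of them; the zero of both barriers is the separated molecules; for the free energies every molecule counts as an ideal gas at 1 atm and 298.15 K; the free energy, unlike the electronic energy, counts that two separate molecules give up free motion to reach one saddle point.

The barriers in electronic energy are 11.3 kcal/mol for the methyl member and 3.5 kcal/mol for the trifluoromethyl member: the two lie 7.8 kcal/mol apart, and the trifluoromethyl member has the lower barrier.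

For the methyl member the barrier in free energy is 24.1 kcal/mol, for the trifluoromethyl member it is 16.5 kcal/mol, a gap of 7.6 kcal/mol with the trifluoromethyl member as the lower.

The change from electronic energy to free energy moves the methyl member's barrier by +12.8 kcal/mol and the trifluoromethyl member's by +13.0 kcal/mol; the gap between the two, counted as the trifluoromethyl member's barrier less the methyl member's, changes from -7.8 kcal/mol to -7.6 kcal/mol, by 0.2 kcal/mol.

With 532 pairs of 359 reactions of this class counted, a barrier's move has a median size of 13.1 kcal/mol, a gap's move one of 0.5 kcal/mol, and eight of ten gaps move by no more than 1.0 kcal/mol; of the 355 pairs whose gap is called in electronic energy, the order in free energy is the same in 315, the reverse in 1 and too close to call in 39; the count takes in this pair too.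

When a further pair of the class is taken up, the estimate of the gap in free energy is the gap in electronic energy, to within 1.0 kcal/mol in eight cases of ten; against a gap's 0.5 kcal/mol, a barrier's own median move is 13.1 kcal/mol: twice as much or more; these numbers are on the change of the kind of energy alone, not on how true the harmonic treatment is.

This pair's own move of the gap, 0.2 kcal/mol, lies within the 1.0 kcal/mol that covers eight cases of ten; the order of the two holds, with the trifluoromethyl member the lower in electronic energy as in free energy.

How often such an estimate holds was counted on some computed cases of the class; for further cases it may hold less often.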